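Reactant end of the path, every bond still as drawn on the left: `CC(=O)[CH:8]=[N+:3]=[N-:9].C1CC[C:5](=[S:1])C1>>CC(=O)[C@H:8]1[N:3]=[N:9][C:5]2(CCCC2)[S:1]1`. The step drawn here, read from left to right, is a 1,3-dipolar cycloaddition of a diazo compound to a thiocarbonyl group.

Take the diazo compound. C8 carries one hydrogen and the acetyl group, and a double bond joins it to N3. N3 bears the formal plus charge and is doubly bonded to the terminal N9, which bears the formal minus charge. The other molecule is a five-membered carbon ring with a thiocarbonyl group: C5 is a ring atom, and a double bond joins it to S1.

On the right, two bonds form, C8-S1 and N9-C5. C8-N3 drops to a single bond, and so does S1-C5. Read off the drawing, the sulfur of the thiocarbonyl group ends up on the diazo carbon, and the terminal nitrogen on the ring carbon of that group. That closes a new ring of five atoms, C8, N3, N9, C5 and S1, with N3 and N9 joined by a double bond. C5 then belongs to both rings, and C8 is a stereocentre with the acetyl group on it.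

Conventions for these notes: energies are given in electronic energy at B3LYP-D3(BJ)/def2-SVP in the gas phase, unless something else is named, and a barrier is counted from the complex of the two partners. Also, the bond orders are of Wiberg's kind, in the IAO basis.

Now along the path from the reactant end. Where does the transition state lie? The transition state lies at 48% of the stretch of the path in which the bonds change. Look at C8 and S1, and at N9 and C5, in the calculated structure there: 48% into the stretch of the path in which the bonds change, the electronic energy at B3LYP-D3(BJ)/def2-SVP in the gas phase stands at 18.2 kcal/mol above the complex of the two partners; C8-S1 is 2.41 Å long (bond order 0.36), N9-C5 is 2.14 Å long (0.38). The shape there is s-cis, with the oxygen of the carbonyl group on C8 on the same side of its bond to C8 as the double bond C8-N3.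

How high is the climb? The calculation gives the step a barrier in electronic energy above the complex of the two partners at B3LYP-D3(BJ)/def2-SVP in the gas phase that comes to 18.2 kcal/mol. Right beside it sits a barrier in electronic energy above the complex of the two partners at ωB97M-V/def2-TZVP//B3LYP-D3(BJ)/def2-SVP in the gas phase that comes to 19.3 kcal/mol.

How far have the bond changes come at the transition state? Judged by how far the bond changes have come at the transition state, 38% on average (under 40% early, over 60% late), the transition state is early; the per cent of the stretch says where it lies on the way, which is another measure. Which of the two new bonds, N9-C5 or C8-S1, has come further there? N9-C5 and C8-S1 are about equally far along at the transition state. And do they change one after the other, or as a pair? Along the path C8-S1 and N9-C5 change together.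

Now the same two pairs once more, C8 with S1 and N9 with C5. 97% into the stretch of the path in which the bonds change, the electronic energy at B3LYP-D3(BJ)/def2-SVP in the gas phase stands at 5.3 kcal/mol below the complex of the two partners; C8-S1 is 1.96 Å long (bond order 0.89), N9-C5 is 1.57 Å long (0.92). The point at 97% of that stretch is not the path's end: its energy stands 3.9 kcal/mol above the minimum at the product end of the path. The step as a whole comes out with a reaction energy of -9.2 kcal/mol in electronic energy between the minima at the two ends of the path at B3LYP-D3(BJ)/def2-SVP in the gas phase. This step's reaction energy is better taken from ωB97M-V/def2-TZVP, which on the same geometries gives -17.6 kcal/mol.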